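`CO[C:7]1=[C:9](COC(C)=O)[C@H:8]2CC[C@@H:5]1[C:2]2=[O:4]>>CO[C:7]1=[CH:5]CC[CH:8]=[C:9]1COC(C)=O.[C-:2]#[O+:4]`

`CO[C:7]1=[C:9](C=O)[C@H:8]2CC[C@@H:5]1[C:2]2=[O:4]>>CO[C:7]1=[CH:5]CC[CH:8]=[C:9]1C=O.[C-:2]#[O+:4]`

As drawn, from left to right, either reaction is a cheletropic loss of carbon monoxide from a cyclic ketone to a diene.

Same skeleton in the acetoxymethyl member and the formyl member: a bridged bicyclic ketone with seven ring carbons. C5 and C8 are the bridgeheads. Three bridges join them: the carbonyl carbon C2 on its own, double-bonded to O4; an unlabelled pair of methylene carbons; and the alkene carbons C7 and C9, with C7 bonded to C5 and C9 bonded to C8. C7 carries a methoxy group in both members.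

Bond changes, also shared: C8-C2 and C5-C2 break, and no bond forms between atoms that were apart. In the ring, C9-C7 drops to a single bond, C8-C9 rises to a double bond, and C7-C5 rises to a double bond. C2 and O4 leave as carbon monoxide, drawn with a triple bond.

The one difference is the group on C9. In the acetoxymethyl member, C9 bears a methylene carbon attached to the oxygen of an acetate ester. In the formyl member, C9 bears an aldehyde carbon directly. C9 keeps all its neighbours, and it is bonded directly to C8, which loses its bond to C2. C5, the other atom losing a bond to C2, is two bonds from C9, through C7.

Each member's organic product is a six-membered carbocycle holding a diene, with the methoxy group and the varied group on adjacent ring carbons.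

Either member's barrier starts from the reactant at its lowest located minimum; gaps of 1.0 kcal/mol or less are left uncalled; one set of geometries, from B3LYP-D3(BJ)/def2-SVP, serves both kinds of energy, and the harmonic frequencies come from there too; the level B3LYP-D3(BJ)/def2-SVP and the gas phase apply to every barrier here; the free energies are for 298.15 K, each molecule taken as an ideal gas at 1 atm.

In electronic energy one finds a barrier of 31.5 kcal/mol for the acetoxymethyl member and of 35.2 kcal/mol for the formyl member, a gap of 3.7 kcal/mol with the acetoxymethyl member as the lower.

In free energy, the acetoxymethyl member has a barrier of 30.5 kcal/mol and the formyl member one of 31.4 kcal/mol; the gap, 0.9 kcal/mol, is too close to call.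

From electronic energy to free energy the acetoxymethyl member's barrier moves by -1.0 kcal/mol and the formyl member's by -3.8 kcal/mol; the formyl member's barrier less the acetoxymethyl member's makes a gap of +3.7 kcal/mol before the change and of +0.9 kcal/mol after, a move of 2.8 kcal/mol.

Taking the counted pairs of the class together, 320 pairs of 264 reactions, the same change of the kind of energy moves a barrier by 3.0 kcal/mol in the median and a pair's gap by 0.3 kcal/mol, sizes without sign; eight of ten gaps move by 0.8 kcal/mol or less; of the 131 pairs whose gap is called in electronic energy, the order in free energy is the same in 111, the reverse in none and too close to call in 20; this pair is one of those counted.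

With a further pair of the class in view, the estimate of the gap in free energy is the gap in electronic energy, to within 0.8 kcal/mol in eight cases of ten; against a gap's 0.3 kcal/mol, a barrier's own median move is 3.0 kcal/mol: twice as much or more; what is counted is what the change of the kind of energy does to a pair's gap, not the error of the harmonic treatment.

Worked on this pair: a move of 2.8 kcal/mol, beyond the allowance of 0.8 kcal/mol; the pair's order, called in electronic energy, comes too close to call in free energy.

How often such an estimate holds was counted on some computed cases of the class; for further cases it may hold less often.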